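`C[C:3]1(O)CC(O)[CH:9]1[OH:5]`

Take the ring of four reacting atoms at the saddle point, C3, C9, O5 and H5, and read it from this reaction: `C[C:3]1(O)CC(O)[CH:9]1[OH:5]>>C[CH:3](O)CC(O)[CH:9]=[O:5]`. In this step a carbon-hydrogen bond forms, a carbon-carbon bond breaks, a hydrogen-oxygen bond breaks and a carbon-oxygen single bond becomes a double bond; the steps of its class, steps that start from one molecule, taken from two public data sets and computed anew, all share this pattern of bonds between the same elements. The class takes in which changing bonds share an atom and leaves out all else in a structure; in size the members go up to 10 non-hydrogen atoms.

What is the reactant? It is a four-membered carbon ring with three hydroxyl groups on it. You go round it from C3 to a methylene carbon, then to a carbon that bears a hydroxyl group and a hydrogen, then to C9, and C9 is bonded back to C3. What sits on the two carbons that react? C3 carries a methyl group and a hydroxyl group, and it has no hydrogen of its own. C9 carries one hydrogen and the hydroxyl group made up of O5 and H5. Neither molecule in the reaction carries a formal charge.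

Which bonds change? The O5-H5 bond breaks, and the C3-H5 bond forms, so the hydrogen of the hydroxyl group on C9 ends up on the neighbouring ring carbon. The C3-C9 bond breaks, and that opens the ring. C9-O5 rises to a double bond. What you have in the product is an open chain of five carbons with an aldehyde group at one end, built from C9 and O5, and C3 now bears the former H5 as well as its methyl and hydroxyl groups.

One level throughout, B3LYP-D3(BJ)/def2-SVP, geometries and harmonic frequencies included; 298.15 K, an ideal gas at 1 atm; in this class one molecule passes through the saddle point; each barrier is taken from the minimum at the reactant end of the path. To reach a free energy of activation the electronic barrier is corrected for zero-point energy, for thermal enthalpy and, through minus the temperature times its change, for entropy. This step's barrier goes from 74.1 kcal/mol in electronic energy to 70.2 kcal/mol in free energy: by -3.9 kcal/mol. The entropy term alone comes to -0.2 kcal/mol: a single molecule keeps its translation and nearly all its rotation on the way to the saddle point. -5.2 kcal/mol is the median correction over 191 of the class's steps, and -6.4 kcal/mol to -3.9 kcal/mol holds four in five of them; the step told here lies at the upper end of that range. A margin of 1.3 kcal/mol around the electronic barrier less 5.2 kcal/mol took in at least four in five of these steps: keep it for a further step. For this step the median correction gives 68.9 kcal/mol, the computed barrier 70.2 kcal/mol: a gap of 1.3 kcal/mol, inside the margin.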